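Across `C1CCN(/[CH:8]=[CH:5]/[O:4][CH2:9][CH:2]=[CH2:1])C1>>C1CCN([C@@H:8]([CH2:1][CH:2]=[CH2:9])[CH:5]=[O:4])C1`, the bond to be made is C8-C1 and the bond to be broken is O4-C9. The step drawn here, read from left to right, is a Claisen-type [3,3]-sigmatropic rearrangement of an allyl vinyl or allyl aryl ether, sulfide or amine.

The reactant is an ether, and its oxygen, O4, joins two different carbon chains. On one side O4 is bonded to C5, a carbon of the double bond C8-C5, and each of these two alkene carbons bears one hydrogen. The other alkene carbon, C8, carries the nitrogen of a pyrrolidine, a saturated ring of five atoms that is joined to the chain through that nitrogen alone. The nitrogen and O4 are drawn trans across the double bond. On the other side O4 is bonded to C9, a methylene carbon, and C9 is bonded to C2, which bears one hydrogen. C2-C1 is the other double bond of the reactant, with C1 as its terminal methylene. The six reacting atoms thus lie in one open chain, with C8 and C1 at its two ends. At the saddle point they form a ring of six atoms, in the shape of a boat.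

Beside C8-C1 and O4-C9, four bonds change order in the same step. C5-O4 rises to a double bond and C8-C5 drops to a single bond. C9-C2 rises to a double bond and C2-C1 drops to a single bond. New in the product are an aldehyde group, with C5 as its carbon and O4 as its oxygen, and the carbon-carbon bond C8-C1. C8 now bears the pyrrolidine nitrogen, one hydrogen, C5 and C1, and it is drawn as a stereocentre of one configuration. C9 is now a terminal methylene. No bond of the pyrrolidine ring stands among those that change.

Gas phase, electronic energies, barriers from the reactant at its lowest located minimum; the geometries come from B3LYP-D3(BJ)/def2-SVP. The barrier of this step: 23.4 kcal/mol at B3LYP-D3(BJ)/def2-SVP; 21.3 kcal/mol at B3LYP-D3(BJ)/def2-TZVP; the move, -2.1 kcal/mol. Of its class 2,091 steps are computed alike: for them that move has a median of -1.3 kcal/mol, and eight of ten lie between -2.2 kcal/mol and -0.1 kcal/mol: this step lies inside that span. The barrier at B3LYP-D3(BJ)/def2-SVP with the class's median added came within 1.2 kcal/mol of the barrier at B3LYP-D3(BJ)/def2-TZVP in eight of ten or more of these steps: allow for as much on a next step of the class. Held against this step: the sum, 22.1 kcal/mol, lies 0.8 kcal/mol from the barrier at B3LYP-D3(BJ)/def2-TZVP, 21.3 kcal/mol: inside the allowance. This step's barrier is better taken from ωB97M-V/def2-TZVP, which on the same geometries gives 32.3 kcal/mol.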